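`O=[C:9]=[C:7](Cl)Cl.Br[C:4]#[CH:8]`

Let us start at the board with what is drawn. In the first molecule C9 carries the oxygen and is doubly bonded to C7, and C7 carries two chlorine atoms. In the second molecule C4 carries the bromine atom, C8 carries a hydrogen, and these two carbons share a triple bond. Here is the whole step: `O=[C:9]=[C:7](Cl)Cl.Br[C:4]#[CH:8]>>O=[C:9]1[C:7](Cl)(Cl)[CH:8]=[C:4]1Br`.

We read two new bonds off the drawing. C7-C8 forms, joining the carbon with the two chlorines to the carbon with the hydrogen. C9-C4 forms, joining the carbon with the oxygen to the carbon with the bromine. C7-C9 drops to a single bond, and C4-C8 drops from a triple to a double bond. On the right, C9, C7, C8 and C4 make a four-membered ring, and each substituent stays on its own carbon.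

The step drawn here, read from left to right, is a [2+2] cycloaddition of a ketene with an alkyne to a cyclobutenone.

The saddle point of this step and the minima on both sides were optimised at B3LYP-D3(BJ)/def2-SVP in gas phase, and every other level is a single point on those geometries. How high is this saddle point above the two molecules? How far does that number differ from level to level? Energies are given in electronic energy at B3LYP-D3(BJ)/def2-SVP in the gas phase and a barrier is counted from the separated molecules, unless something else is named.

We take the two other levels in turn, B3LYP-D3(BJ)/6-31G(d) and then ωB97X-D/def2-TZVP. The calculation finds that set against B3LYP-D3(BJ)/def2-SVP, B3LYP-D3(BJ)/6-31G(d)//B3LYP-D3(BJ)/def2-SVP lowers the barrier, counted from the separated molecules, by 2.2 kcal/mol; both barriers are in electronic energy in the gas phase. Turning to the last level, set against B3LYP-D3(BJ)/def2-SVP, ωB97X-D/def2-TZVP//B3LYP-D3(BJ)/def2-SVP raises the barrier, counted from the separated molecules, by 7.2 kcal/mol; both barriers are in electronic energy in the gas phase.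

As computed, with the saddle point and the minima on both sides kept as optimised at B3LYP-D3(BJ)/def2-SVP, the barrier in electronic energy above the separated molecules in the gas phase comes to 15.8 kcal/mol at B3LYP-D3(BJ)/def2-SVP, 13.6 kcal/mol at B3LYP-D3(BJ)/6-31G(d) and 23.0 kcal/mol at ωB97X-D/def2-TZVP.

Now the other end of the path, the ring on the right against the two separate molecules. The step comes out with a reaction energy of -61.7 kcal/mol at B3LYP-D3(BJ)/def2-SVP in the gas phase, in electronic energy, between the separate, relaxed molecules of the two sides. Beside it stands a reaction energy of -65.7 kcal/mol at B3LYP-D3(BJ)/6-31G(d)//B3LYP-D3(BJ)/def2-SVP in the gas phase, in electronic energy, between the separate, relaxed molecules of the two sides. The third value is a reaction energy of -59.2 kcal/mol at ωB97X-D/def2-TZVP//B3LYP-D3(BJ)/def2-SVP in the gas phase, in electronic energy, between the separate, relaxed molecules of the two sides.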